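Hydroxyl and amino groups sit on the reacting carbons of `C[C@:4](N)([OH:6])/[C:2](O)=[CH:3]\N>>C[C@@:4]1(N)[C@H:3](N)[C:2]1(O)[OH:6]`: C4 bears one of each beside a methyl group, C2 bears a hydroxyl group, and C3 bears an amino group and one hydrogen. In this step, as in every member of its class, a carbon-carbon bond forms, a carbon-oxygen bond forms, a carbon-oxygen bond breaks and a carbon-carbon double bond becomes a single bond; the members are steps that start from one molecule, all from a public data set and recomputed here. The class takes in which changing bonds share an atom and leaves out all else in a structure; in size the members go up to 10 non-hydrogen atoms.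

What is the reactant? It is one open-chain molecule, `C[C@:4](N)([OH:6])/[C:2](O)=[CH:3]\N`, with a carbon-carbon double bond between C2 and C3 and with C4 attached directly to C2. O6 is the oxygen of the hydroxyl group on C4, and it stands two bonds from C2. C3 stands two bonds from C4.

Which bonds change? C4-O6 breaks, and O6 with its hydrogen ends up on C2, where C2-O6 forms. C4-C3 forms, and C2-C3 drops to a single bond. At the saddle point C4, C3, C2 and O6 form a ring of four atoms.

What is new in the product, `C[C@@:4]1(N)[C@H:3](N)[C:2]1(O)[OH:6]`? It holds a three-membered carbon ring made of C2, C3 and C4. C2 now bears two hydroxyl groups, C3 an amino group and one hydrogen, and C4 an amino group and a methyl group. C3 and C4 are both stereocentres as drawn.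

Geometries from B3LYP-D3(BJ)/def2-SVP; on them electronic energies in the gas phase, barriers from the minimum at the reactant end of the path. From B3LYP-D3(BJ)/def2-SVP to ωB97M-V/def2-TZVP this step's barrier goes from 56.5 kcal/mol to 59.3 kcal/mol: by +2.8 kcal/mol. Of its class 125 steps are computed alike: for them that move has a median of +0.1 kcal/mol, and eight of ten lie between -1.9 kcal/mol and +3.1 kcal/mol: this step lies inside that span. A small median move, +0.1 kcal/mol: the allowance is what to mind; what carries over to a next step computed alike is the barrier at B3LYP-D3(BJ)/def2-SVP plus the class's median, with an allowance of 3.0 kcal/mol, as an estimate of the barrier at ωB97M-V/def2-TZVP: of the steps counted, eight of ten or more bear that out. If nothing is added, this step's barrier at B3LYP-D3(BJ)/def2-SVP is 2.8 kcal/mol off the one at ωB97M-V/def2-TZVP; the sum with the median, 56.6 kcal/mol, is 2.7 kcal/mol off, within the allowance. The 125 steps counted include this step.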